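A: Read the ether `[CH:5]#[C:1][C@@H:6]([O:8][CH:3]=[CH2:7])c1ccc(Br)cc1` as drawn. C6 carries the bromophenyl ring, the ethynyl group that begins at C1, and O8. On its other side O8 bears a vinyl group, C3 and C7.
B: And the terminal carbons, C5 and C7, each carry only hydrogen. Which bonds change?
A: C7-C5 forms and O8-C6 breaks. In the product `[O:8]=[CH:3][CH2:7][CH:5]=[C:1]=[CH:6]c1ccc(Br)cc1`, C3-O8 rises to a double bond and C7-C3 drops to a single bond. C6-C1 rises to a double bond, while C1-C5 goes from triple to double. The reacting atoms form a ring of six atoms at the transition state.
B: What would somebody say about the height of the climb from the structures alone?
A: The forecaster reasoned that a sigmatropic shift of this kind should need no intermediate. It thought that the alkyne would be somewhat harder to engage than an alkene. The aryl group on C6 was expected to help by supporting positive character at the carbon that gives up oxygen. The forecaster judged that the bromine would count for nothing much.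
B: And the energy balance?
A: The forecaster expected a release of energy because a strong carbonyl group would form. It thought that the allene would take back part of that gain. Conjugation of the allene with the ring should, it argued, add something again.
B: Then fix the convention before any value.
A: Agreed: unless something else is named, an energy here is an electronic energy at ωB97M-V/def2-TZVP on geometries from B3LYP-D3(BJ)/def2-SVP in the gas phase, and a barrier is counted from the reactant at its lowest located minimum. For this saddle point the calculation finds a barrier of 30.1 kcal/mol in electronic energy above the reactant at its lowest located minimum at ωB97M-V/def2-TZVP//B3LYP-D3(BJ)/def2-SVP in the gas phase.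
B: Against that, the blind forecast of 29.0 kcal/mol for the barrier in electronic energy above the reactant at its lowest located minimum at ωB97M-V/def2-TZVP//B3LYP-D3(BJ)/def2-SVP in the gas phase came out 1.1 kcal/mol too low, which counts as a hit. What about the two sides of the reaction?
A: The product side comes with a -25.8 kcal/mol reaction energy in electronic energy between the separate, relaxed molecules of the two sides at ωB97M-V/def2-TZVP//B3LYP-D3(BJ)/def2-SVP in the gas phase. The blind forecast of -14.0 kcal/mol for the reaction energy in electronic energy between the separate, relaxed molecules of the two sides at ωB97M-V/def2-TZVP//B3LYP-D3(BJ)/def2-SVP in the gas phase came out 11.8 kcal/mol too high.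
B: Now the same geometries at other levels.
A: Side by side: keeping the structures of the saddle point and of the minima on both sides as B3LYP-D3(BJ)/def2-SVP gave them, the barrier in electronic energy above the reactant at its lowest located minimum in the gas phase is 23.6 kcal/mol at B3LYP-D3(BJ)/def2-SVP, 31.1 kcal/mol at M06-2X/def2-TZVP, 26.6 kcal/mol at PBE0-D3(BJ)/def2-SVP, 29.9 kcal/mol at ωB97X-D/def2-TZVP and 30.1 kcal/mol at ωB97M-V/def2-TZVP.
B: And the shifts against the level of the geometry?
A: One by one. In electronic energy in the gas phase, the change from B3LYP-D3(BJ)/def2-SVP to PBE0-D3(BJ)/def2-SVP//B3LYP-D3(BJ)/def2-SVP raises the barrier, counted from the reactant at its lowest located minimum, by 3.0 kcal/mol. In electronic energy in the gas phase, the change from B3LYP-D3(BJ)/def2-SVP to ωB97X-D/def2-TZVP//B3LYP-D3(BJ)/def2-SVP raises the barrier, counted from the reactant at its lowest located minimum, by 6.3 kcal/mol. In electronic energy in the gas phase, the change from B3LYP-D3(BJ)/def2-SVP to M06-2X/def2-TZVP//B3LYP-D3(BJ)/def2-SVP raises the barrier, counted from the reactant at its lowest located minimum, by 7.4 kcal/mol.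
B: That leaves the medium.
A: For toluene, going from the gas phase to a conductor-like polarizable continuum model of toluene at B3LYP-D3(BJ)/def2-SVP, in electronic energy, moves the barrier, counted from the reactant at its lowest located minimum, by 0.0 kcal/mol, which counts as about the same; also going from the gas phase to the SMD (solvation model based on density) continuum model of toluene at B3LYP-D3(BJ)/def2-SVP, in electronic energy, moves the barrier, counted from the reactant at its lowest located minimum, by 0.9 kcal/mol, which counts as about the same.
B: And for acetonitrile?
A: There going from the gas phase to a conductor-like polarizable continuum model of acetonitrile at B3LYP-D3(BJ)/def2-SVP, in electronic energy, moves the barrier, counted from the reactant at its lowest located minimum, by 0.1 kcal/mol, which counts as about the same, and going from the gas phase to the SMD (solvation model based on density) continuum model of acetonitrile at B3LYP-D3(BJ)/def2-SVP, in electronic energy, moves the barrier, counted from the reactant at its lowest located minimum, by 0.4 kcal/mol, which counts as about the same.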